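Which bonds between the labelled atoms have to be made and broken in `[H]/N=[C:1](\C[CH:5]=[O:6])[C:2](=O)O>>[H]/N=[C:1]1\C[C@@H:5]1[O:6][C:2](=O)O`? The bonds that change in this step: a carbon-carbon bond forms, a carbon-oxygen bond forms, a carbon-carbon bond breaks and a carbon-oxygen double bond becomes a single bond; the members of its class, steps that start from one molecule, drawn from two public data sets and recomputed here, share this pattern. Of a structure only the changing bonds, and which of them have an atom in common, decide on membership; 10 non-hydrogen atoms is the largest member's size.

Which labels do those changes carry? C1-C5 forms, C2-O6 forms, C2-C1 breaks, and C5-O6 drops to a single bond.

What does the reactant hold at these atoms? It is one open chain of four carbons, with C2 at one end and C5 at the other. C1 carries a double bond to a nitrogen that bears one hydrogen, and a single bond to the methylene carbon. C2 is the carbon of a carboxylic acid group. C5 is an aldehyde carbon, with one hydrogen and a double bond to O6.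

Which atoms make up the ring at the saddle point? C1, C5, O6 and C2 are the reacting atoms, and there they form a ring of four atoms.

What is new in the product? A three-membered ring of C1, the methylene carbon and C5 is new. C1 now has C5 where it had C2. C5 bears one hydrogen and O6, and O6 joins the ring to C2. C2 now has three oxygens around it, as the carbon of a carbonate group.

Both barriers count from the minimum at the reactant end of the path, at B3LYP-D3(BJ)/def2-SVP in the gas phase, with geometries and harmonic frequencies of that level; in this class one molecule passes through the saddle point. Vibrations keep half a quantum each even at absolute zero: the zero-point energy; its change on the way to the saddle point goes into the barrier. For this step the calculation gives 99.6 kcal/mol in electronic energy and 96.9 kcal/mol with zero-point energy: its correction is -2.7 kcal/mol. 118 of this class's steps give a median correction of -2.3 kcal/mol; their middle four fifths span -3.8 kcal/mol to -1.5 kcal/mol; the step told here lies inside that range. With only the electronic barrier of a further step in hand: take off 2.3 kcal/mol, keep 1.5 kcal/mol as margin; at least four of five counted steps lay inside. Applied here the rule yields 97.3 kcal/mol, the calculation 96.9 kcal/mol; that leaves 0.4 kcal/mol, which is inside the margin.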